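`o1[cH:5][cH:7][cH:1][cH:8]1.C[C:6](c1ccc(OC(F)(F)F)cc1)=[S:9]`

Notes on this one, straight from the drawing. On the thiocarbonyl side, C6 carries a methyl group and a phenyl ring with a trifluoromethoxy group para to C6, and it is double-bonded to S9. On the furan side, C5 and C8 are the two ring carbons flanking the oxygen, each with one hydrogen, and C7 and C1 are the ring carbons between them, each also with one hydrogen. The reaction as drawn: `o1[cH:5][cH:7][cH:1][cH:8]1.C[C:6](c1ccc(OC(F)(F)F)cc1)=[S:9]>>C[C@:6]1(c2ccc(OC(F)(F)F)cc2)[C@@H:5]2O[C@@H:8]([CH:1]=[CH:7]2)[S:9]1`. The step drawn here, read from left to right, is a hetero-Diels-Alder reaction of a diene with a thiocarbonyl compound.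

The diene is furan, `[cH:1]1[cH:7][cH:5]o[cH:8]1`, with C5 and C8 as its ends. The thiocarbonyl compound is `C[C:6](=[S:9])c1ccc(OC(F)(F)F)cc1`. C5-C6 forms, joining one end of the diene to the thiocarbonyl carbon. C8-S9 forms at the other end, in the same step. C6-S9 drops to a single bond. C5-C7 and C1-C8 each drop to a single bond, and C7-C1 rises to a double bond. At the saddle point the reacting atoms C5, C7, C1, C8, S9 and C6 form a ring of six atoms, and its shape is endo. The product, `C[C@@:6]1(c2ccc(OC(F)(F)F)cc2)[S:9][C@@H:8]2[CH:1]=[CH:7][C@H:5]1O2`, is a bridged bicycle: C6 and S9 form a new two-atom bridge between C5 and C8, alongside the oxygen. C6 now bears the methyl group, the aryl ring, C5 and S9, and C5, C6 and C8 are stereocentres as drawn.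

The two barriers are taken from the separated molecules; one level serves throughout, B3LYP-D3(BJ)/def2-SVP, for geometries and harmonic frequencies too; free energies are for ideal gases at 1 atm each, 298.15 K; in this class two molecules meet at the saddle point. To the electronic barrier are added the changes in zero-point energy and thermal enthalpy and the entropy term, which is minus the temperature times the change in entropy. This step's correction, +14.5 kcal/mol, is the barrier in free energy, 24.9 kcal/mol, less the electronic barrier, 10.4 kcal/mol. By itself the entropy term is +14.0 kcal/mol: two molecules that moved freely are one unit at the saddle point, and that motion is now vibration. The median of the corrections over 148 counted steps of this class is +14.7 kcal/mol; between +13.8 kcal/mol and +15.8 kcal/mol lie four of five; the step told here lies inside that range. Adding 14.7 kcal/mol to the electronic barrier of each of these steps gave the one in free energy to within 1.1 kcal/mol in at least four cases in five: the margin to keep. Tried on this step: 10.4 kcal/mol and 14.7 kcal/mol add up to 25.1 kcal/mol; the calculation gives 24.9 kcal/mol: 0.2 kcal/mol off, inside the margin.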